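Step to study: `[CH:8]#[CH:4].Brc1ccc([S:9][OH:7])cc1>>Brc1ccc([S@@:9]([CH:4]=[CH2:8])=[O:7])cc1`. Frontier orbitals to begin with, and the names go in here: partner A is `[CH:8]#[CH:4]`, which bears C4 and C8, and partner B is `[OH:7][S:9]c1ccc(Br)cc1`, which bears H7, O7 and S9. The HOMO of partner A at -8.0 eV at B3LYP-D3(BJ)/def2-SVP goes with the LUMO of partner A at 1.0 eV at B3LYP-D3(BJ)/def2-SVP. For partner B the pair is the HOMO of partner B at -6.0 eV at B3LYP-D3(BJ)/def2-SVP and the LUMO of partner B at -0.9 eV at B3LYP-D3(BJ)/def2-SVP. Which partner gives electrons to which? Both pairings are open on the drawing, so I compare them: the gap from the HOMO of partner A to the LUMO of partner B at B3LYP-D3(BJ)/def2-SVP, 7.1 eV, and the gap from the HOMO of partner B to the LUMO of partner A at B3LYP-D3(BJ)/def2-SVP, 7.0 eV, are about the same. I take that question up again with the charges.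

Now the drawing. Partner B has S9 on a para-bromophenyl ring, S9 carries O7, and O7 carries H7. Partner A has one hydrogen on each of its two carbons and no other group. Two bonds form, C4-S9 and C8-H7, and one breaks, O7-H7. H7 moves from O7 to C8, S9 takes C4, C4-C8 drops from a triple to a double bond, and O7 stays on S9, drawn doubly bonded there in the product.

The step drawn here, read from left to right, is a syn addition of a sulfenic acid to an alkyne over five centres, giving the vinyl sulfoxide.

Do these three bonds change in one go or in separate stages? Along the path the bonds change in one stage. The saddle point shows 1.45 Å for C8-H7 and 2.37 Å for C4-S9 and 1.17 Å for O7-H7 at the transition state. For scale, the path ends with C8-H7 measuring 1.10 Å at the product end of the path and C4-S9 measuring 1.82 Å, and it starts from O7-H7 measuring 0.98 Å at the reactant end of the path.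

How far has each bond come? The charges are IAO charges and the bond orders are of Wiberg's kind, in the IAO basis, at B3LYP-D3(BJ)/def2-SVP. C8-H7 has made 38% of its change in bond order at the transition state, and O7-H7 has made 38% of its change in bond order. At the transition state, O7-H7 and C8-H7 are about equally far along. For the new bond to sulfur, C4-S9 has made 44% of its change in bond order at the transition state. The three forming and breaking bonds have made 40% of their change in bond order on average, and the saddle point is early.

What is actually moving at the saddle point? The calculation has a single imaginary frequency of 954i cm-1. In that mode, C8-H7 makes up 53% of the stretching of the three forming and breaking bonds in the imaginary mode, O7-H7 makes up 46% of the stretching of the three forming and breaking bonds in the imaginary mode, and C4-S9 makes up 1% of the stretching of the three forming and breaking bonds in the imaginary mode.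

Back to the electrons: which way does charge go? Partner B has given up 0.15 e of charge at the transition state, and partner A has taken up 0.15 e of charge at the transition state. C8 carries a charge of -0.20 e on C8 at the reactant end of the path and a charge of -0.32 e on C8 at the transition state. S9 carries a charge of 0.41 e on S9 at the reactant end of the path and a charge of 0.66 e on S9 at the transition state.

Now the energies. Unless something else is named, an energy here is a free energy (low modes after Grimme, 1 atm) at ωB97X-D/def2-SVP on geometries from B3LYP-D3(BJ)/def2-SVP in the gas phase and a barrier is counted from the complex of the two partners. What does it cost to bend each partner into shape, and what comes back from their contact? The 17.1 kcal/mol of electronic energy to distort partner A, the 18.7 kcal/mol of electronic energy to distort partner B and the electronic interaction energy of -27.8 kcal/mol between them add up to the barrier of 8.0 kcal/mol in electronic energy above the separated molecules at B3LYP-D3(BJ)/def2-SVP in the gas phase.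

How high is the step itself? The calculation gives an 18.6 kcal/mol barrier above the complex of the two partners, in free energy (low modes after Grimme, 1 atm) at ωB97X-D/def2-SVP//B3LYP-D3(BJ)/def2-SVP in the gas phase. And where does the step end? The path closes with a -14.9 kcal/mol reaction energy between the minima at the two ends of the path, in free energy (low modes after Grimme, 1 atm) at ωB97X-D/def2-SVP//B3LYP-D3(BJ)/def2-SVP in the gas phase.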